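`CC[C:2]#[N+:9][N-:8]C.CC(C)(C)[C:7]#[CH:6]>>CC[c:2]1[n:9][n:8](C)[c:7](C(C)(C)C)[cH:6]1`

`CC[C:2]#[N+:9][N-:8]C.COB(OC)[C:7]#[CH:6]>>CC[c:2]1[n:9][n:8](C)[c:7](B(OC)OC)[cH:6]1`

The pair shown is made of two reactions of a single class: each time, from left to right as drawn, a 1,3-dipolar cycloaddition of a nitrile imine to an alkyne.

The tert-butyl member and the dimethoxyboryl member start from one and the same nitrile imine, with an ethyl group on C2, the triple bond C2-N9, a positive charge on N9, and a negative charge on N8, which carries a methyl group. Its partner on the left-hand side is a terminal alkyne in each member, with the triple bond C6-C7 and a hydrogen on C6. The right-hand side is one molecule in each member: a ring of five atoms, running C2, N9, N8, C7, C6 and back to C2. Two new bonds close that ring: C2-C6 forms, and N8-C7 forms. The triple bonds C2-N9 and C6-C7 are gone, those atoms staying joined as ring bonds, and the formal charges on N9 and N8 are gone as well. One group is changed from member to member: tert-butyl in the one, dimethoxyboryl in the other. On the left-hand side it sits directly on the alkyne carbon C7. On the right-hand side it sits directly on the ring carbon C7, which is now bonded to N8 and C6.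

Either member's reaction energy is a difference between the separate, relaxed molecules of the two sides: right-hand side less left-hand side; the reaction energies compared come from the single level B3LYP-D3(BJ)/def2-SVP, for the gas phase; lower means more negative or less positive, and a lower member is named only where the two differ by more than 1.0 kcal/mol; structures are not part of the comparison: reactants and products are those of B3LYP-D3(BJ)/def2-SVP, and so are the harmonic frequencies; free energy is meant at 298.15 K, with each molecule as an ideal gas at 1 atm; where two molecules become one, the free motion of two is traded for vibration in one, and the entropy so lost puts the reaction energy in free energy above the electronic one.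

In electronic energy, -108.8 kcal/mol is computed as the reaction energy of the tert-butyl member, -109.2 kcal/mol as that of the dimethoxyboryl member: too close to call, the difference being 0.4 kcal/mol.

In free energy the reaction energy of the tert-butyl member is -89.2 kcal/mol and that of the dimethoxyboryl member -87.8 kcal/mol: the tert-butyl member is lower in reaction energy by 1.4 kcal/mol.

On paper, the dimethoxyboryl member's reaction forwards and the tert-butyl member's backwards add up to an exchange, whose energy is the dimethoxyboryl member's reaction energy less the tert-butyl member's.

From electronic energy to free energy, +19.6 kcal/mol is the shift of the tert-butyl member's reaction energy and +21.4 kcal/mol that of the dimethoxyboryl member's; that takes the difference from -0.4 kcal/mol to +1.4 kcal/mol: a change of 1.8 kcal/mol.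

Within the class (190 counted pairs from 199 reactions), signs aside, the median is 19.4 kcal/mol for a reaction energy's shift and 0.5 kcal/mol for a difference's change, and 1.0 kcal/mol bounds the change in eight pairs out of ten; for the 136 pairs that can be ranked in electronic energy, the ranking in free energy is the same in 130, reversed in 1 and too close to call in 5; the pairs counted for the class include this pair.

Looking ahead to the next pair of this class, take the difference as it stands in electronic energy and use that value in free energy: eight pairs out of ten stay within 1.0 kcal/mol; the lower member stays the lower in 130 of 136 pairs that can be ranked; single reaction energies are shifted at least twice as much, 19.4 kcal/mol against 0.5 kcal/mol in the median; the counts compare one setting with the other and give no verdict on the harmonic treatment.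

This pair's own difference changes by 1.8 kcal/mol between the two settings, outside the rule's 1.0 kcal/mol; in electronic energy no lower member can be named, while in free energy the tert-butyl member lies lower.

How often such an estimate holds was counted on some computed cases of the class; for further cases it may hold less often.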